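Student: How close can somebody come to the transition state of this vinyl shift from the drawn structures alone?

Let us begin with what the forecaster had in hand. It saw the reactant `C=[C-:7][N:9](N=[NH2+])[CH:3]=C`, the product `C=[C:7]([CH:3]=C)/[N:9]=N/N`, the two bonds that change, the method and the medium. It saw no energy, no distance and no bond order from the calculation. That is the whole starting position, and you can put yourself into it by reading the drawing.

In the reactant C7 carries a formal negative charge and is bonded to N9. N9 also carries the vinyl group that begins at C3, and it carries a chain of two further nitrogen atoms whose end bears the formal positive charge. In the product the vinyl group stands on C7, N9 is doubly bonded to the next nitrogen, the double bond from that nitrogen to the end nitrogen has dropped to a single bond, and no formal charge is left. The bond C7-C3 forms. The bond C3-N9 breaks. The vinyl group moves from the nitrogen to the neighbouring carbon.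

From this the forecaster reasoned that the shift would quench the separation of charge. It thought that the neutral, conjugated product should lie well below the charged reactant. The forecaster pictured C3 bridging N9 and C7, and it expected the double bond of the vinyl group to help the partial bonds. It assumed that the positive end of the nitrogen chain would draw density away from N9, so that the bond to C3 should stretch easily. Because the step should run steeply toward the product, the forecaster expected an early transition state. The breaking bond should then be only somewhat stretched from a normal single bond, and the forming bond should still be long, since the forecaster thought of the two carbons as starting apart across the nitrogen. For the barrier the forecaster argued that relief of charge and the help of the vinyl group should keep it from being large.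

Now to the optimised saddle point, starting with the new carbon-carbon contact. The structure has a C7-C3 distance of 1.83 Å at the transition state, on the way to a C7-C3 distance of 1.48 Å at the product end of the path. On this distance, the blind forecast of 2.10 Å for C7-C3 at the transition state came out 0.27 Å too long.

The bond to nitrogen comes next. It begins with a C3-N9 distance of 1.43 Å at the reactant end of the path, and the saddle point shows a C3-N9 distance of 1.49 Å at the transition state. The forecast of 1.90 Å for C3-N9 came out 0.41 Å too long.

Distances are one way of asking how far each bond has come; bond orders are another. A word on definitions: bond orders are Wiberg bond orders in the IAO basis and charges are IAO charges, at B3LYP-D3(BJ)/def2-SVP. The saddle point carries a bond order of 0.50 for C7-C3 at the transition state and a bond order of 0.84 for C3-N9. Expressed as progress, C7-C3 has made 46% of its change in bond order, while C3-N9 has made 17% of its change in bond order. The vibration that carries the molecule over the top has a single imaginary frequency of 463i cm-1, and C7-C3 makes up 96% of the stretching of the two forming and breaking bonds in the imaginary mode. For the two bonds as a pair, on average the two forming and breaking bonds stand at 32% of their change in bond order at the transition state. As to where the saddle point lies on the path, the blind forecast that the transition state would be early holds: this is an early transition state.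

You may also want to see what happens to the formal negative charge on the carbon. The computed charges give a charge of -0.19 e on C7 at the reactant end of the path and a charge of 0.01 e on C7 at the transition state.

What remains is the height of the climb, and for that we need a convention: barriers are counted from the minimum at the reactant end of the path; unless something else is named they are given in electronic energy, in the gas phase, at M06-2X/def2-TZVP//B3LYP-D3(BJ)/def2-SVP. The step as a whole has a reaction energy in electronic energy between the minima at the two ends of the path at M06-2X/def2-TZVP//B3LYP-D3(BJ)/def2-SVP in the gas phase that comes to -63.3 kcal/mol. To get there the molecule has to pass a 24.4 kcal/mol barrier in electronic energy above the minimum at the reactant end of the path at M06-2X/def2-TZVP//B3LYP-D3(BJ)/def2-SVP in the gas phase. Concerning that height, the blind forecast of 15.0 kcal/mol for the barrier in electronic energy above the minimum at the reactant end of the path at M06-2X/def2-TZVP//B3LYP-D3(BJ)/def2-SVP in the gas phase came out 9.4 kcal/mol too low.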